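How do I read this step, starting from its structures?

Start with the drawing and with what sits on the reacting atoms: `[CH:4]#[N+:9][CH2-:7].CS(=O)(=O)/[CH:6]=[CH:5]/C>>CS(=O)(=O)[C@@H:6]1[CH2:7][N:9]=[CH:4][C@H:5]1C`. The step drawn here, read from left to right, is a 1,3-dipolar cycloaddition of a nitrile ylide to an alkene.

On the left stand two molecules. The ylide is a chain of three heavy atoms: C4 carries one hydrogen and is triply bonded to N9, which has the positive formal charge, and the far end of the chain is C7, a methylene end with the negative formal charge. The alkene has its double bond between C5 and C6, drawn trans. C6 bears a methylsulfonyl group and one hydrogen, while C5 bears a methyl group and one hydrogen.

On the right stands one molecule with a five-membered ring, and it carries no formal charge. Two bonds are new on this side. C4-C5 forms between the hydrogen-bearing end of the ylide and the methyl-bearing carbon of the alkene. C7-C6 forms between the methylene end and the sulfonyl-bearing carbon. C5-C6 drops to a single bond, and the carbon-nitrogen triple bond of the ylide appears as a double bond in the ring. No bond breaks as drawn. C5 and C6 are stereocentres in the product as drawn.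

The level is B3LYP-D3(BJ)/def2-SVP in the gas phase, for geometries and harmonic frequencies too; a reaction energy here is the product side's energy less the reactant side's, taken between the separate, relaxed molecules of the two sides; in this class two molecules become one. The electronic reaction energy of this step, -73.7 kcal/mol, becomes -67.1 kcal/mol with zero-point energy: the correction amounts to +6.6 kcal/mol. Zero-point energy is what vibrations hold even at absolute zero; two molecules end as one, so free motion has turned into further vibrations, and the product side holds more zero-point energy. Across all classes, over 22,029 computed steps in which two molecules become one (none larger than 28 non-hydrogen atoms), the correction has a median of +4.5 kcal/mol, and four in five lie between +3.4 kcal/mol and +5.6 kcal/mol; without a class to go by, the estimate is the electronic reaction energy plus 4.5 kcal/mol, give or take 1.1 kcal/mol. That margin comes from the classes counted, most of them cycloadditions, and holds less often outside them. In this one class 262 steps are counted: median correction +6.1 kcal/mol, four fifths of them between +5.6 kcal/mol and +6.6 kcal/mol; this step lies at the upper end of that range. On a further step of the class the estimate of the reaction energy with zero-point energy is its electronic reaction energy plus 6.1 kcal/mol, give or take 0.5 kcal/mol, that range's farthest reach from its median; both margins are on the correction between the two kinds of energy, neither on the level's own error. Worked on this step, the rule by the count of molecules gives -69.2 kcal/mol; computed: -67.1 kcal/mol; 2.1 kcal/mol apart, outside the count's margin of 1.1 kcal/mol. By the class's rule the estimate is -73.7 kcal/mol plus 6.1 kcal/mol, or -67.6 kcal/mol: a gap of 0.5 kcal/mol to the computed -67.1 kcal/mol, inside that rule's margin of 0.5 kcal/mol; here the class's rule comes nearer.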